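The reacting centres are the carbon of formic acid and two neighbouring carbons of a secondary alcohol, with a hydroxyl group on each partner: `O[CH:2]=[O:3].C[CH:5]([OH:6])[CH:8](C)C>>C[CH:5]=[O:6].C[CH:8](C)[CH:2](O)[OH:3]`.

The steps of one class all share one pattern of changing bonds between the same elements; in this step a carbon-carbon bond forms, a hydrogen-oxygen bond forms, a carbon-carbon bond breaks, a hydrogen-oxygen bond breaks, a carbon-oxygen single bond becomes a double bond and a carbon-oxygen double bond becomes a single bond; the members are steps that start from two molecules, taken from a public data set and computed anew. In the steps of one class the same bonds change and the same ones share an atom; the members have at most 10 non-hydrogen atoms.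

In formic acid, C2 carries a hydrogen and a hydroxyl group besides its double bond to O3. In the alcohol, C5 carries a methyl group, a hydrogen and the hydroxyl oxygen O6, with H6 on O6, and C8, bonded to C5, carries two methyl groups and a hydrogen. C8-C5 breaks and C2-C8 forms, so the isopropyl group built around C8 passes from C5 to C2. H6-O6 breaks and O3-H6 forms, so H6 passes from O6 to O3. C5-O6 rises to a double bond and C2-O3 drops to a single bond. At the saddle point the reacting atoms form a ring of six atoms. Two molecules come out: acetaldehyde, where C5 now bears its methyl group and hydrogen beside the double bond to O6, and a diol, where C2 bears two hydroxyl groups, a hydrogen and the isopropyl group.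

On geometries from B3LYP-D3(BJ)/def2-SVP throughout: electronic energies in the gas phase, with barriers from the separated molecules. The barrier of this step: 72.6 kcal/mol at B3LYP/def2-SVP; 66.2 kcal/mol at B3LYP-D3(BJ)/def2-SVP; the move, -6.4 kcal/mol. The 119 steps of its class computed alike show -6.4 kcal/mol in the median for that change, eight of ten between -8.1 kcal/mol and -5.0 kcal/mol: this step lies inside that span. The rule to carry over to a next step of this class computed alike: barrier at B3LYP/def2-SVP plus the class's median gives the barrier at B3LYP-D3(BJ)/def2-SVP, within 1.7 kcal/mol for eight of ten or more of the steps counted. Left as it stands, this step's 72.6 kcal/mol at B3LYP/def2-SVP lies 6.4 kcal/mol from its barrier at B3LYP-D3(BJ)/def2-SVP; once the median is added the distance is 0.0 kcal/mol (the sum: 66.2 kcal/mol): within the allowance. This step is one of the 119 steps counted.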